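`O=[C:8]=[CH:1]Br.C[Si](C)(C)CC[CH:3]=[O:5]>>C[Si](C)(C)CC[C@H:3]1[C@@H:1](Br)[C:8](=O)[O:5]1`

`O=[C:8]=[CH:1]F.C[Si](C)(C)CC[CH:3]=[O:5]>>C[Si](C)(C)CC[C@@H:3]1[C@H:1](F)[C:8](=O)[O:5]1`

The pair shown is made of two reactions of a single class: from left to right as drawn, a [2+2] cycloaddition of a ketene with a carbonyl compound to a beta-lactone each time.

The bromo member and the fluoro member differ in one group, the halogen on C1: bromine in the bromo member, fluorine in the fluoro member. On the left-hand side of each reaction stand two separate molecules. One is the ketene, in which C1, bearing its halogen and one hydrogen, is double-bonded to C8, and C8 is double-bonded to an oxygen atom of its own. The other is an aldehyde, the same in both members: its carbonyl carbon is C3, its carbonyl oxygen is O5, and C3 carries a two-carbon chain ending in a trimethylsilyl group. On the right-hand side stands one molecule, the beta-lactone, whose four-membered ring runs from C1 through C3, O5 and C8 back to C1. Two bonds form, C1-C3 and C8-O5. C1-C8 drops to a single bond, and C3-O5 drops to a single bond. The halogen stands directly on C1 on both sides, so it sits on an atom whose bonds change. In the product C1 is a ring carbon, and its ring neighbours are C3 and C8.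

The structures of reactants and products were optimised once, at B3LYP-D3(BJ)/def2-SVP, and their harmonic frequencies come from that level too; the four reaction energies are computed at B3LYP-D3(BJ)/def2-SVP for the gas phase; a reaction energy is, for both members, the difference between the separate, relaxed molecules of the two sides, left-hand side subtracted from right-hand side; which member has the lower, that is the more negative, reaction energy is said only for differences above 1.0 kcal/mol; each free energy is that of ideal gases at 1 atm and 298.15 K; both reactions join two molecules into one; the entropy lost with the free motion of two molecules enters only the free energy, with a plus sign.

For the reaction energy in electronic energy the calculation returns -37.2 kcal/mol for the bromo member and -45.5 kcal/mol for the fluoro member; the fluoro member's reaction energy is the lower of the two, by 8.3 kcal/mol.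

In free energy the bromo member shows a reaction energy of -19.8 kcal/mol, the fluoro member one of -27.9 kcal/mol, so that the fluoro member lies 8.1 kcal/mol lower.

On paper, the fluoro member's reaction forwards and the bromo member's backwards add up to an exchange, whose energy is the fluoro member's reaction energy less the bromo member's.

The step from electronic energy to free energy changes the reaction energy of the bromo member by +17.4 kcal/mol and that of the fluoro member by +17.6 kcal/mol; with its sign, the difference is -8.3 kcal/mol before and -8.1 kcal/mol after the change, 0.2 kcal/mol apart.

For 461 pairs from 357 reactions of the class, the median sizes are 18.1 kcal/mol for the shift of a reaction energy and 0.3 kcal/mol for the change of a difference; in eight pairs out of ten the change stays at 0.7 kcal/mol or less; a lower member is named in electronic energy in 393 pairs; in free energy that member stays lower in 378, gives way in none, and the call is too close in 15; this pair was itself counted.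

For one more pair from the class, the difference in electronic energy is kept as the estimate in free energy, with 0.7 kcal/mol either way covering eight cases out of ten; of the 393 ranked pairs the ranking survives in 378; the 0.3 kcal/mol of a difference compares with 18.1 kcal/mol for a reaction energy on its own: at least double; whether the harmonic treatment is right in itself, these counts do not say.

Held against that rule, this pair's difference changes by 0.2 kcal/mol, within the rule's 0.7 kcal/mol; the ranking is the same both times: the fluoro member lies lower in electronic energy and in free energy.

How often such an estimate holds was counted on some computed cases of the class; for further cases it may hold less often.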